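In the pyrone `O=c1o[cH:4][cH:1][cH:9][c:8]1Cl`, C4 carries a hydrogen and stands next to the ring oxygen. C8 carries the chlorine and stands next to the carbonyl carbon. In the alkyne `C[C:6]#[C:7]Br`, C6 carries the methyl group and C7 carries the bromine. As drawn, the step runs `O=c1o[cH:4][cH:1][cH:9][c:8]1Cl.C[C:6]#[C:7]Br>>C[C:6]1=[C:7](Br)[C@H:4]2OC(=O)[C@:8]1(Cl)[CH:9]=[CH:1]2`.

As drawn, from left to right, this step is a Diels-Alder reaction of a 2-pyrone with an alkyne.

Two bonds form, C4-C7 and C8-C6. C9-C1 rises to a double bond, C8-C9 and C1-C4 drop to single bonds, and C6-C7 drops from a triple to a double bond.

What should the structures lead one to expect? From these structures the forecaster mistook C4 for the more electron-rich end of the pyrone, which is in fact C8, and judged C7 to be the more electrophilic carbon of the alkyne. On that premise it reasoned that pairing C4 with C7 should put C4-C7 ahead of C8-C6. It expected C8-C6 to lag because C8 would have to pyramidalize. The forecaster judged this alkyne to be only weakly activated by its bromine. It reasoned that the chlorine at C8 would pull electron density from the pyrone. The forecaster inferred a polarity mismatch between the partners and expected that mismatch to set the height of the barrier. The forecaster pictured the two bonds developing in one continuous stage and the transition state sitting central on the path.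

Now the calculation. The level is B3LYP-D3(BJ)/def2-SVP in the gas phase and the energies are given in electronic energy, unless something else is named; a barrier is counted from the complex of the two partners. Bond orders are Wiberg bond orders in the IAO basis and charges are IAO charges.

Where do C8-C6 and C4-C7 stand near the start of the stretch? At 1% of the stretch of the path in which the bonds change the electronic energy at B3LYP-D3(BJ)/def2-SVP in the gas phase is 14.7 kcal/mol above the complex of the two partners, with C8-C6 at 2.82 Å (bond order 0.04), C4-C7 at 2.55 Å (0.07).

Where does the transition state lie? The transition state lies at 33% of the stretch of the path in which the bonds change. Regarding its character, the blind forecast that the transition state would be central does not hold: judged by how far the bond changes have come at the transition state, 32% on average (under 40% early, over 60% late), the transition state is early; the per cent of the stretch says where it lies on the way, which is another measure.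

How high is this saddle point? The calculation gives a 27.9 kcal/mol barrier in electronic energy above the complex of the two partners at ωB97M-V/def2-TZVP//B3LYP-D3(BJ)/def2-SVP in the gas phase. The path itself has a 24.8 kcal/mol barrier in electronic energy above the complex of the two partners at B3LYP-D3(BJ)/def2-SVP in the gas phase. The blind forecast of 27.0 kcal/mol for the barrier in electronic energy above the complex of the two partners at B3LYP-D3(BJ)/def2-SVP in the gas phase lies 2.2 kcal/mol over the calculated value.

Do C4-C7 and C8-C6 change together or one after the other? C4-C7 reaches half of its change at 36% of the stretch of the path in which the bonds change, and C8-C6 reaches half of its change at 60% of that stretch. At the saddle point itself, at the transition state, C4-C7 is further along than C8-C6. The blind forecast that C4-C7 would change before C8-C6 along the path holds: along the path C4-C7 changes before C8-C6.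

How many stages does the path have? The forecast that the path would run in one stage holds: the path has a single stage.

C8-C6 and C4-C7 are the bonds to read once more. At 97% of the stretch of the path in which the bonds change the electronic energy at B3LYP-D3(BJ)/def2-SVP in the gas phase is 12.1 kcal/mol below the complex of the two partners, with C8-C6 at 1.72 Å (bond order 0.84), C4-C7 at 1.53 Å (0.97).

The point at 97% of that stretch is not the path's end: its energy stands 19.8 kcal/mol above the minimum at the product end of the path. The step comes with a -31.9 kcal/mol reaction energy in electronic energy between the minima at the two ends of the path at B3LYP-D3(BJ)/def2-SVP in the gas phase.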